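The reactant `[CH3:5][NH:1][C:6](O)=[C:3](C)C` carries its reacting atoms in one chain. The alkene carbon C3 bears two methyl groups and is doubly bonded to C6. C6 bears a hydroxyl group and the nitrogen N1. N1 bears one hydrogen and the methyl carbon C5, and H5 is one of the hydrogens on C5. In the product `[CH2-:5]/[NH+:1]=[C:6](/O)[CH:3](C)C` the former H5 sits on C3, N1 is drawn with a formal positive charge and C5 with a formal negative charge. With labels the step reads `C[C:3](C)=[C:6](O)[NH:1][CH3:5]>>C[CH:3](C)/[C:6](O)=[NH+:1]\[CH2-:5]`. Two bonds change as drawn. C5-H5 breaks. C3-H5 forms. As drawn, the double bond between C3 and C6 becomes single, and a double bond appears between C6 and N1. The atoms C5, N1, C6, C3 and H5 make up the ring of five atoms through which the hydrogen passes.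

From the structures alone, a forecaster reasoned about four things. The forecaster argued that the hydrogen would have to be pulled off a methyl carbon that gives it up unwillingly. It reasoned that C3 should be the natural site to take up the hydrogen, but that C3 would be only a weak taker. The forecaster thought that the ring of five atoms would force a bent route on the hydrogen, so the climb was expected to be very costly. The forecaster assumed that a product with separated charges should lie well above the neutral reactant, so the transition state was expected to come late and to look like the product. The stretching of the bond from C5 to H5 was expected to start before the bond from C3 to H5 would have any strength. The forecaster pictured one hydrogen transfer through one transition state, and it expected no intermediate and no hidden second phase.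

Following the path calls for two conventions. On the energies, the level is B3LYP-D3(BJ)/def2-SVP in the gas phase and the energies are given in electronic energy, unless something else is named; a barrier is counted from the minimum at the reactant end of the path. On the bonds, by bond order is meant the Wiberg bond order in the IAO basis.

The place to look at the reactant end is the hydrogen H5 and its distances to the two carbons. 2% into the stretch of the path in which the bonds change, the electronic energy at B3LYP-D3(BJ)/def2-SVP in the gas phase stands at 23.2 kcal/mol above the minimum at the reactant end of the path; C3-H5 is 2.07 Å long (bond order 0.05), C5-H5 is 1.11 Å long (0.90).

Where does the top of the path lie? According to the calculation, the transition state comes at 41% of the stretch of the path in which the bonds change. On the position: the blind forecast that the transition state would be late does not hold: judged by how far the bond changes have come, the transition state is central.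

Do the two bonds to H5 change one by one? The calculation places two marks: C5-H5 is half changed at 36% of the stretch of the path in which the bonds change, and C3-H5 is half changed at 37% of that stretch. On the sequence: the blind forecast that C5-H5 would change before C3-H5 along the path does not hold: along the path C5-H5 and C3-H5 change together.

How high is the top? The calculation gives a 49.2 kcal/mol barrier in electronic energy above the minimum at the reactant end of the path at B3LYP-D3(BJ)/def2-SVP in the gas phase. Single-point energies on the same geometries give a 52.2 kcal/mol barrier in electronic energy above the minimum at the reactant end of the path at ωB97M-V/def2-TZVP//B3LYP-D3(BJ)/def2-SVP in the gas phase. On the height: the blind forecast of 60.0 kcal/mol for the barrier in electronic energy above the minimum at the reactant end of the path at B3LYP-D3(BJ)/def2-SVP in the gas phase came out 10.8 kcal/mol too high.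

What remains is the product end, where the same two distances are to be read again. 98% into the stretch of the path in which the bonds change, the electronic energy at B3LYP-D3(BJ)/def2-SVP in the gas phase stands at 38.6 kcal/mol above the minimum at the reactant end of the path; C3-H5 is 1.12 Å long (bond order 0.86), C5-H5 is 2.23 Å long (0.07).

On the shape of the path: the blind forecast that the path would run in one stage holds: the path has a single stage.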